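`COC(=O)C[N+:9](=[CH2:2])[O-:8].COC[C:7]#[CH:3]`

Two bonds have to be made: C2-C7 forms, and O8-C3 forms. No bond of either partner is lost outright. In the drawings the double bond C2-N9 drops to a single bond, and the triple bond C7-C3 drops to a double bond.

The whole reaction is `COC(=O)C[N+:9](=[CH2:2])[O-:8].COC[C:7]#[CH:3]>>COC[C:7]1=[CH:3][O:8][N:9](CC(=O)OC)[CH2:2]1`. The first partner is `COC(=O)C[N+:9](=[CH2:2])[O-:8]`. Its nitrogen N9 carries a formal positive charge and is bonded to the methylene carbon C2, to the negatively charged oxygen O8, and to a methylene group that leads to a methyl ester. The second partner is `COC[C:7]#[CH:3]`, an alkyne whose end C3 carries a hydrogen and whose inner carbon C7 carries a methoxymethyl group.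

What ring results? C2, N9 and O8 form a chain of three atoms, and C7 and C3 are neighbours, so the two new bonds close a ring of five atoms in the product `COC[C:7]1=[CH:3][O:8][N:9](CC(=O)OC)[CH2:2]1`. The reacting atoms form a ring of five at the transition state as well.

Three questions are open. Where on the path does the transition state lie? How high is it? Do the two new bonds change in one go or in separate stages, and how do they stand against each other at the top?

Some conventions are needed for what comes next. Throughout, by bond order is meant the Wiberg bond order in the IAO basis, by charge the IAO charge. As for energies, what follows is electronic energy at B3LYP-D3(BJ)/def2-SVP in the gas phase wherever nothing else is named, with each barrier counted from the complex of the two partners.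

Where do the four bonding atoms stand at the reactant end of the path? The two gaps to look at are the one from the methylene carbon to the inner alkyne carbon and the one from the oxygen to the alkyne end. According to the computed path, 1% into the stretch of the path in which the bonds change, the electronic energy at B3LYP-D3(BJ)/def2-SVP in the gas phase stands at 6.8 kcal/mol above the complex of the two partners; C2-C7 is 2.75 Å long (bond order 0.05), O8-C3 is 2.50 Å long (0.07).

Where is the top? Following the path onward, the transition state comes at 43% of the stretch of the path in which the bonds change. In terms of bond progress, judged by how far the bond changes have come, the transition state is early.

How high is that top? The path's own summit amounts to a 14.3 kcal/mol barrier in electronic energy above the complex of the two partners at B3LYP-D3(BJ)/def2-SVP in the gas phase. A single-point energy on the same geometries yields a 17.0 kcal/mol barrier in electronic energy above the complex of the two partners at ωB97M-V/def2-TZVP//B3LYP-D3(BJ)/def2-SVP in the gas phase.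

How do the two new bonds compare at that summit? In the optimised saddle point, C2-C7 and O8-C3 are about equally far along at the transition state. On the course of the change as a whole, along the path the bonds change in one stage.

Where does each new bond pass the midpoint of its change? For the carbon-carbon bond, C2-C7 reaches half of its change at 55% of the stretch of the path in which the bonds change. For the bond to oxygen, O8-C3 reaches half of its change at 59% of that stretch.

What remains is the product end, where the ring is closed and the same two distances can be read as bonds of the ring. There, 100% into the stretch of the path in which the bonds change, the electronic energy at B3LYP-D3(BJ)/def2-SVP in the gas phase stands at 32.8 kcal/mol below the complex of the two partners; C2-C7 is 1.58 Å long (bond order 0.95), O8-C3 is 1.45 Å long (0.99).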